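At the reactant end of the path, before any bond has started to change, the molecule is an acyl azide: a carbonyl carbon that carries an azide group on one side and a methoxyethyl chain on the other. The reaction as drawn is `COC[CH2:8][C:4](=O)[N:1]=[N+:2]=[N-:3]>>COC[CH2:8][N:1]=[C:4]=O.[N:2]#[N:3]`. The step drawn here, read from left to right, is a Curtius rearrangement.

The labels mark five reacting atoms. C4 is the carbonyl carbon; it bears a doubly bonded oxygen, and its two further neighbours are C8 and N1. C8 is a methylene carbon with two hydrogens; its neighbours are C4 and a second, unlabelled methylene carbon, and that carbon carries the methoxy group. The methoxy group therefore stands on the carbon next to C8, and its oxygen is one carbon removed from C8. N1 is the azide nitrogen attached to C4, and it carries no substituent beyond C4 and N2. N2 is the middle nitrogen of the azide, drawn with a formal positive charge, and N3 is its end nitrogen, drawn with a formal negative charge. The chain has no branch, and the molecule has no ring.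

Reading across the arrow, the step has two products. One is an isocyanate, in which N1 stands between C8 and C4, and C4 stands between N1 and the oxygen. The other is dinitrogen, made of N2 and N3. Three bonds form or break. C8-N1 forms, and this new bond ties the chain to nitrogen. C8-C4 breaks, which takes the chain off the carbonyl carbon. N1-N2 breaks, which parts the two end nitrogens from the rest of the molecule. Two further bonds stay in place and change order. C4-N1 rises to a double bond, and N2-N3 rises to a triple bond. C8 thus exchanges C4 for N1 as its neighbour, and N1 exchanges N2 for C8. The two hydrogens on C8, the second methylene carbon, the methoxy group and the carbonyl oxygen are bonded in the product as they are in the reactant. The formal charges on N2 and N3 are gone in the products, and both products are drawn neutral, with all these changes in the same step.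

A bond's progress is the share made of its change in Wiberg bond order from end to end of the path; the energies, electronic, in the gas phase, at B3LYP-D3(BJ)/def2-SVP, count from the minimum at the reactant end of the path. 35.7 kcal/mol is the barrier, -44.9 kcal/mol the reaction energy. The saddle point has C8-N1 at 2.18 Å (bond order 0.17), C8-C4 at 1.60 Å (bond order 0.78) and N1-N2 at 1.82 Å (bond order 0.45). There the three forming and breaking bonds have come 35% of their way on the mean; in its class, 165 steps computed alike, the median is 35% and eight of ten lie between 33% and 36%: this step lies at that median. Halved at the median of their reaction energies, -47.7 kcal/mol, these steps show a median of 35% at the saddle points of the more downhill half and of 35% in the other half: within a point of each other: in this class the two halves do not part; this step is of the less downhill half. Over 87 classes computed alike the classes' saddle points lie at a median of 27% in the most downhill third of the classes, by their median reaction energies (-107.9 kcal/mol to -31.5 kcal/mol), of 39% in the middle third and of 51% in the third at the uphill end (-9.5 kcal/mol to +39.7 kcal/mol); this step's class, at -47.7 kcal/mol, stands in the first third; for related steps textbooks know this direction, the more downhill the earlier the saddle point, as the Hammond postulate. Within 2 points of the median of this step's class: there lie eight of ten or more of its steps, and so much a next step of the class has to allow for. With the geometries unchanged, a better level, ωB97M-V/def2-TZVP, gives this step a barrier of 27.4 kcal/mol. For steps of this kind ωB97M-V/def2-TZVP puts the reaction energy about 8 kcal/mol lower than B3LYP-D3(BJ)/def2-SVP does, which would make it about -53 kcal/mol for this step. At ωB97M-V/def2-TZVP the median reaction energy for this step's class would be about -56 kcal/mol in place of -47.7 kcal/mol.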